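Let us begin with what the forecaster could see, and what not. On the board it had the reactant `N[C@H:2]([CH:3]=[O:5])[N:4]=[C:8]=O` and the product `N[c:2]1[cH:3][o:5][c:8](=O)[nH:4]1`, the list of bonds that change, and the method. It had no geometry and no energy from any calculation.

We read the drawing ourselves. C2 carries H2, an amino group, the aldehyde carbon C3 and the isocyanate nitrogen N4. Between reactant and product, C2-H2 breaks, N4-H2 forms, and O5-C8 forms, so a five-membered ring closes that holds C2, C3, O5, C8 and N4. Counting H2 in, the reacting atoms at the saddle point make a ring of six.

Now the forecast. The forecaster reasoned that the closure of the oxygen onto the isocyanate carbon should be the cheap part, since it pictured an electrophilic carbon and a nucleophilic oxygen kept close by a short tether. The forecaster thought the hydrogen shift would be the expensive part, since it pictured a cramped three-centre transfer. In such a transfer the old bond to hydrogen would have to be largely broken while the new one was not well made. It expected some relief from the amino group on C2, and it expected a high barrier all the same. For the geometry, the forecaster expected a clearly stretched bond from carbon to hydrogen. It expected the new oxygen-carbon contact to be partly made but long. The forecaster argued that a strongly favourable reaction energy would pull the saddle point one way and that the demanding hydrogen transfer would pull it the other, and it guessed a central transition state.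

What does the calculation give for the geometry? We set the pictures side by side. The breaking bond shows a C2-H2 distance of 1.10 Å in the reactant as the data set optimised it. The saddle point shows C2-H2 at 1.23 Å and N4-H2 at 1.35 Å and O5-C8 at 1.59 Å at the transition state. On the other side we find an N4-H2 distance of 1.01 Å in the product as the data set optimised it and an O5-C8 distance of 1.39 Å.

Lengths are one measure; for shares of change we need a convention: charges are IAO charges and bond orders are Wiberg bond orders in the IAO basis, at B3LYP-D3(BJ)/def2-SVP on the data set's geometries. On how far each has come: C2-H2 has made 46% of its change in bond order at the transition state, and N4-H2 has made 37% of its change in bond order. For the ring-closing bond, O5-C8 has made 69% of its change in bond order. Setting the two forming bonds next to each other, the bond order of O5-C8 at the transition state, 0.71, is larger than that of N4-H2, 0.33. Over the set, on average the three forming and breaking bonds stand at 51% of their change in bond order at the transition state. The hydrogen itself carries 0.16 e on H2 in the reactant as the data set optimised it, and then 0.32 e on H2 at the transition state.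

Now we need energies, and a convention for them: the level is B97-D3/def2-mSVP in the gas phase and the energies are given in electronic energy, unless something else is named; a barrier is counted from the reactant as the data set optimised it. Bond orders, charges and any energy named at B3LYP-D3(BJ)/def2-SVP are ours, on the geometries of the data set of Grambow, Pattanaik and Green; the energies at B97-D3/def2-mSVP are that set's own; it checked that the motion of the imaginary mode fits the bonds that change, and it reports no path followed down from the saddle point. The data set lists this step in the opposite direction: the side told here as the reactant is the one that it lists as the product, and the barrier told here is counted from the data set's own energies of the saddle point and of that side. For the forward step the calculation gives a 59.6 kcal/mol barrier in electronic energy at B97-D3/def2-mSVP in the gas phase (above the reactant as the data set optimised it). For the balance of the two sides it gives a reaction energy in electronic energy at B97-D3/def2-mSVP in the gas phase (between the two sides as the data set optimised them) that comes to -4.3 kcal/mol. For the way back it gives a 63.9 kcal/mol reverse barrier in electronic energy at B97-D3/def2-mSVP in the gas phase (above the product as the data set optimised it).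

We go through the verdicts item by item. On the height: the blind forecast of 43.0 kcal/mol for the barrier in electronic energy at B97-D3/def2-mSVP in the gas phase (above the reactant as the data set optimised it) came out 16.6 kcal/mol too low. On the breaking bond: the blind forecast of 1.40 Å for C2-H2 at the transition state came out 0.17 Å too long. On the ring-closing bond: the forecast of 1.90 Å for O5-C8 came out 0.31 Å too long. On the look of the saddle point: the blind forecast that the transition state would be central holds: this is a central transition state.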